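What could the forecaster see, and what not? It had the two drawn structures, the list of bonds that change, and the questions to be answered. It had no energy, no distance and no bond order from any calculation.

The structures themselves say a good deal. The reactant is `C/[C:6](=[CH:8]/[C-:7]=[NH2+:2])[CH:9]1O[CH2:4]1`. A three-membered ring of C9, C4 and an oxygen hangs on C6. C6 carries a methyl group and is drawn with a double bond to C8. C8 is bonded to C7, which bears a formal negative charge and is drawn with a double bond to N2, itself formally positive. The product is `C[C:6]1=[CH:9]O[CH2:4][C:7]([NH2:2])=[CH:8]1`, a six-membered ring that holds the oxygen, with an amino group on C7 and no formal charges. To get from one to the other, C4-C7 forms and C4-C9 breaks. The oxygen keeps both of its carbon neighbours throughout.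

How did the forecaster get from this to its guesses? The forecaster pictured C7 attacking C4 within the molecule and displacing C9. It reasoned that the electrons left on C9 would pass into a double bond to C6, with the C6-C8 double bond shifting to C7-C8, while the positive nitrogen became a neutral amino group. On the barrier, the forecaster argued that the neighbouring positive nitrogen should steady the carbanion and make it a weaker nucleophile. It expected a further cost from bending the side chain, since C7 would have to approach C4 while the ring bond was still largely whole. Against this, the forecaster thought that the driving force of the step should keep the climb in check. For the geometry it expected C4-C9 to be stretched appreciably but not yet gone. It expected C4-C7 to be still the longer contact of the two. As for where the transition state lies along the path, the forecaster guessed a central one.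

What has to be known before any of this can be weighed? The geometry of the saddle point comes up at once. For the new contact the calculation gives a C4-C7 distance of 2.24 Å at the transition state, to be set against a C4-C7 distance of 1.51 Å at the product end of the path. On this distance: the blind forecast of 2.25 Å for C4-C7 at the transition state came out 0.01 Å too long, which counts as a hit.

And the ring bond that opens? The calculation gives a C4-C9 distance of 1.48 Å at the reactant end of the path, and then a C4-C9 distance of 1.75 Å at the transition state. On this distance: the forecast of 1.95 Å for C4-C9 came out 0.20 Å too long.

Distances alone do not tell how much of each bond is present, and for that a measure is needed: by bond order is meant the Wiberg bond order in the IAO basis, by charge the IAO charge, at B3LYP-D3(BJ)/def2-SVP. By that measure the calculation gives a C4-C7 bond order of 0.32 at the transition state and a C4-C9 bond order of 0.61. How far along is the change as a whole? According to the calculation, on average the two forming and breaking bonds stand at 35% of their change in bond order. On the place of the saddle point along the path: the blind forecast that the transition state would be central does not hold: the transition state is early.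

There remains the height of the climb, and a height needs a convention: what follows is electronic energy at ωB97M-V/def2-TZVP on geometries from B3LYP-D3(BJ)/def2-SVP in the gas phase wherever nothing else is named, with each barrier counted from the minimum at the reactant end of the path. What lies at the other end of the path? The calculation gives a reaction energy in electronic energy between the minima at the two ends of the path at ωB97M-V/def2-TZVP//B3LYP-D3(BJ)/def2-SVP in the gas phase that comes to -54.0 kcal/mol. How high is the saddle point itself? The calculation gives a barrier in electronic energy above the minimum at the reactant end of the path at ωB97M-V/def2-TZVP//B3LYP-D3(BJ)/def2-SVP in the gas phase that comes to 40.9 kcal/mol. On that height: the blind forecast of 18.0 kcal/mol for the barrier in electronic energy above the minimum at the reactant end of the path at ωB97M-V/def2-TZVP//B3LYP-D3(BJ)/def2-SVP in the gas phase came out 22.9 kcal/mol too low.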